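Bonds to sort out in `C[C-:3]([CH:8]=[CH2:2])[N+:6](c1ccc([N+](=O)[O-])cc1)=[CH2:1]>>C[C:3]1=[CH:8][CH2:2][CH2:1][N:6]1c1ccc([N+](=O)[O-])cc1`: C1-C2 forms, and no bond breaks outright. The step drawn here, read from left to right, is a 1,5-electrocyclisation of a C-vinyl azomethine ylide. Around the new bond, N6-C1 drops to a single bond, C8-C2 drops to a single bond, and C3-C8 rises to a double bond.

Now the substituents. C3 carries the formal minus charge and a methyl group. N6 carries the formal plus charge and a para-nitrophenyl ring. C1 is a bare methylene end on N6, and C2 is the methylene end of the vinyl group, joined through C8 to C3. The atoms C1, N6, C3, C8 and C2 make up an open chain, so joining its two ends closes a ring. The product has a five-membered ring with one nitrogen in it, and the formal charges are gone.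

What do I want to know from here? How close are the two methylene ends at the saddle point, and how far has the new bond come? Where do the other three bonds stand at that point? Does the charge on either end shift on the way there? How high is the climb, and where does the step end?

By bond order is meant the Wiberg bond order in the IAO basis, by charge the IAO charge, at B3LYP-D3(BJ)/def2-SVP. The ring closure is caught with C1-C2 at 2.54 Å at the transition state, to set beside C1-C2 at 1.54 Å at the product end of the path. For the new bond, the calculation finds a C1-C2 bond order of 0.39 at the transition state, and C1-C2 has covered 26% of the way to its product bond order. The transition state is early. The other three bonds show a C3-C8 bond order of 1.45 at the transition state, an N6-C1 bond order of 1.27 and a C8-C2 bond order of 1.50.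

And the charges on the two ends? For the methylene on nitrogen, the path shows -0.34 e on C1 at the reactant end of the path and -0.28 e on C1 at the transition state. For the vinyl end, it shows -0.35 e on C2 at the reactant end of the path and -0.33 e on C2 at the transition state.

Now the energy. Energies are given in free energy (low modes after Grimme, 1 atm) at ωB97M-V/def2-TZVP//B3LYP-D3(BJ)/def2-SVP in the gas phase and a barrier is counted from the reactant at its lowest located minimum, unless something else is named. Crossing over takes a barrier that comes to 10.1 kcal/mol above the reactant at its lowest located minimum, in free energy (low modes after Grimme, 1 atm) at ωB97M-V/def2-TZVP//B3LYP-D3(BJ)/def2-SVP in the gas phase. The path runs in one stage. The step ends at a reaction energy of -46.8 kcal/mol between the reactant and the product, each at its lowest located minimum, in free energy (low modes after Grimme, 1 atm) at ωB97M-V/def2-TZVP//B3LYP-D3(BJ)/def2-SVP in the gas phase.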